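`[H]/[N:9]=[N:6]/C.N[N:2]([NH2:1])[NH2:4]`

Six atoms make the ring at the saddle point: H1, N9, N6, N4, N2 and N1. I walk round it, starting from the structures. `[H]/[N:9]=[N:6]/C` has a double bond N6-N9, with the methyl group on N6 and a hydrogen on N9. `N[N:2]([NH2:1])[NH2:4]` has a central nitrogen, N2, carrying three further nitrogens, among them N1 and N4. H1 is bonded to N1. So N1-H1 breaks and N9-H1 forms: that hydrogen changes partners. N2-N4 breaks and N6-N4 forms: that nitrogen changes partners too. Two bonds form and two break. N6-N9 drops to a single bond. N2-N1 rises to a double bond. That leaves `CN(N)N` and `[H]/N=N\N`.

Now I fix the geometry. The saddle point and the minima on both sides were optimised at B3LYP-D3(BJ)/def2-SVP. I treat B3LYP/def2-SVP and M06-2X/def2-TZVP as single points on those geometries. Three questions are open. How high is the barrier at each of these levels? What reaction energy does each one give? How far does each barrier stand from the one at the geometry's own level?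

Barriers are counted from the separated molecules; unless something else is named they are given in electronic energy, in the gas phase, at B3LYP-D3(BJ)/def2-SVP. I begin where the geometry was found. The calculation gives a barrier of 41.3 kcal/mol in electronic energy above the separated molecules at B3LYP-D3(BJ)/def2-SVP in the gas phase. Next comes a barrier of 46.5 kcal/mol in electronic energy above the separated molecules at B3LYP/def2-SVP//B3LYP-D3(BJ)/def2-SVP in the gas phase. The remaining single point yields a barrier of 58.8 kcal/mol in electronic energy above the separated molecules at M06-2X/def2-TZVP//B3LYP-D3(BJ)/def2-SVP in the gas phase.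

Now the two sides of the step, in the same order. I write down a -8.8 kcal/mol reaction energy in electronic energy between the separate, relaxed molecules of the two sides at B3LYP-D3(BJ)/def2-SVP in the gas phase. Beside it I put a -8.5 kcal/mol reaction energy in electronic energy between the separate, relaxed molecules of the two sides at B3LYP/def2-SVP//B3LYP-D3(BJ)/def2-SVP in the gas phase. The third entry is a -6.3 kcal/mol reaction energy in electronic energy between the separate, relaxed molecules of the two sides at M06-2X/def2-TZVP//B3LYP-D3(BJ)/def2-SVP in the gas phase.

That leaves the shifts, and I keep the order of the barriers. At B3LYP-D3(BJ)/def2-SVP, in electronic energy, the D3(BJ) dispersion term lowers the barrier, counted from the separated molecules, by 5.1 kcal/mol. One shift remains. Set against B3LYP-D3(BJ)/def2-SVP, M06-2X/def2-TZVP//B3LYP-D3(BJ)/def2-SVP raises the barrier, counted from the separated molecules, by 17.5 kcal/mol, both in electronic energy in the gas phase.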